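The bonds to be made in `CC(=O)[CH:2]=[N+:9]=[N-:4].O=S(=O)(c1ccc(Cl)cc1)[C:6]#[N:5]>>CC(=O)[C@@H:2]1[N:9]=[N:4][N:5]=[C:6]1S(=O)(=O)c1ccc(Cl)cc1` are C2-C6 and N4-N5. As drawn, from left to right, this step is a 1,3-dipolar cycloaddition of a diazo compound to a nitrile. On the left, C2 carries one hydrogen and a carbonyl group, and it is joined to N9, which in turn is joined to the terminal atom N4; the formal charges are positive on N9 and negative on N4. In the other molecule, C6 bears a sulfonyl group with a para-chlorophenyl ring on sulfur and is joined to N5 by a triple bond. On the right, C2 is bonded to C6 and N4 to N5, so a ring closes through C2, N9, N4, N5 and C6: five ring atoms, with the carbonyl group still on C2 and the sulfonyl group still on C6. C2-N9 drops to a single bond. C6-N5 is drawn triple on the left and double on the right, and N9-N4 is drawn double on both sides. Open are the height of the path and the way the two new bonds share it. By bond order is meant the Wiberg bond order in the IAO basis. Unless something else is named, an energy here is an electronic energy at B3LYP-D3(BJ)/def2-SVP in the gas phase, and a barrier is counted from the complex of the two partners.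

On the path, attention goes to the distances C2-C6 and N4-N5: 3% into the stretch of the path in which the bonds change, the electronic energy at B3LYP-D3(BJ)/def2-SVP in the gas phase stands at 5.9 kcal/mol above the complex of the two partners; C2-C6 is 2.52 Å long (bond order 0.09), N4-N5 is 2.70 Å long (0.04). Where does the transition state lie? The transition state lies at 40% of the stretch of the path in which the bonds change. At this transition state the reacting atoms form a ring of five atoms, and the carbonyl group on C2 is s-cis: its oxygen lies on the same side of its bond to C2 as the double bond C2-N9. How far have the two forming bonds got at that point? The two forming bonds have made 35% of their change in bond order at the transition state, on average: by that measure (under 40% early, over 60% late) it is early; where it lies on the way, in per cent of the stretch, is another measure. Which of C2-C6 and N4-N5 has come further there? At the transition state, N4-N5 is less advanced than C2-C6. How high is the transition state? The calculation finds a 14.4 kcal/mol barrier in electronic energy above the complex of the two partners at B3LYP-D3(BJ)/def2-SVP in the gas phase. Beside it stands an 18.2 kcal/mol barrier in electronic energy above the complex of the two partners at ωB97M-V/def2-TZVP//B3LYP-D3(BJ)/def2-SVP in the gas phase.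

Do C2-C6 and N4-N5 change together or one after the other? Along the path N4-N5 lags behind C2-C6. C2-C6 reaches half of its change at 41% of the stretch of the path in which the bonds change, and N4-N5 reaches half of its change at 67% of that stretch. The path has a single stage. C2-C6 and N4-N5 are again the bonds to look at: 98% into the stretch of the path in which the bonds change, the electronic energy at B3LYP-D3(BJ)/def2-SVP in the gas phase stands at 0.5 kcal/mol below the complex of the two partners; C2-C6 is 1.51 Å long (bond order 0.96), N4-N5 is 1.58 Å long (0.90). At 98% of that stretch the path is not yet at its end: the energy there lies 3.1 kcal/mol above the minimum at the product end of the path. The step has a -3.6 kcal/mol reaction energy in electronic energy between the minima at the two ends of the path at B3LYP-D3(BJ)/def2-SVP in the gas phase.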